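`[CH:9]#[N+:5][CH2-:7].C/[CH:1]=[CH:8]/C>>C[C@@H:1]1[CH:9]=[N:5][CH2:7][C@H:8]1C`

`[CH:9]#[N+:5][CH2-:7].C/[CH:8]=[CH:1]/C(F)(F)F>>C[C@H:8]1[CH2:7][N:5]=[CH:9][C@@H:1]1C(F)(F)F`

Taken from left to right as drawn, the one reaction is a 1,3-dipolar cycloaddition of a nitrile ylide to an alkene and so is the other.

Same in both: the left-hand side holds the nitrile ylide `[CH:9]#[N+:5][CH2-:7]` and one alkene, and the right-hand side is a single molecule. Left-hand alkene of the methyl member: `C/[CH:1]=[CH:8]/C`. Left-hand alkene of the trifluoromethyl member: `C/[CH:8]=[CH:1]/C(F)(F)F`. Right-hand side of the methyl member: `C[C@@H:1]1[CH:9]=[N:5][CH2:7][C@H:8]1C`. Right-hand side of the trifluoromethyl member: `C[C@H:8]1[CH2:7][N:5]=[CH:9][C@@H:1]1C(F)(F)F`. Each product has a five-membered ring with one nitrogen in it. Ring atoms in order: C1, C9, N5, C7, C8.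

Two bonds are new on the right, the same two in both reactions: C9-C1 forms, and C7-C8 forms. The ylide's carbon ends, C9 and C7, are now bonded to the alkene's carbons, C1 and C8. No bond between two atoms is gone outright. C1-C8 drops to a single bond. The carbon-nitrogen triple bond on the left is a double bond in the ring, and the formal charges of the ylide are gone.

The one changed group stands on C1: a methyl group in the methyl member, a trifluoromethyl group in the trifluoromethyl member. On each side it is bonded directly to C1, an atom whose bonds change.

Right-hand side less left-hand side, taken between the separate, relaxed molecules of the two sides: that is either member's reaction energy; reactants and products keep their gas-phase structures, and the solvent model is applied to these in a single-point calculation; reaction energies are ranked with their signs, the more negative being the lower, and not ranked at 1.0 kcal/mol or less apart; the level B3LYP-D3(BJ)/def2-SVP and electronic energy are common to the four reaction energies.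

The reaction energies in the gas phase are -68.7 kcal/mol (the methyl member) and -71.2 kcal/mol (the trifluoromethyl member): a difference of 2.5 kcal/mol, and the trifluoromethyl member lies lower.

In a conductor-like polarizable continuum model of toluene the reaction energy of the methyl member is -68.5 kcal/mol and that of the trifluoromethyl member -70.7 kcal/mol; the difference comes to 2.2 kcal/mol, and the lower value belongs to the trifluoromethyl member.

On paper, the trifluoromethyl member's reaction forwards and the methyl member's backwards add up to an exchange, whose energy is the trifluoromethyl member's reaction energy less the methyl member's.

The shifts from the gas phase to the conductor-like model of toluene are +0.2 kcal/mol (the methyl member) and +0.5 kcal/mol (the trifluoromethyl member); the difference reads -2.5 kcal/mol in the gas phase and -2.2 kcal/mol in the conductor-like model of toluene and so changes by 0.3 kcal/mol.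

From 176 reactions of this class 149 pairs were formed and counted: a reaction energy shifts by 0.3 kcal/mol in the median, a difference by 0.2 kcal/mol (sizes only); eight in ten differences change by 0.3 kcal/mol at most; a lower member can be named in the gas phase in 115 pairs: in the conductor-like model of toluene the same member is lower in 113, the other in none, and the call is too close in 2; this pair is part of that count.

Given a further pair from this class, the difference in the gas phase serves as the estimate in the conductor-like model of toluene, to within 0.3 kcal/mol eight times out of ten; in 113 of the 115 ranked pairs the lower member stays the same; single reaction energies are shifted more, but less than twice as much: 0.3 kcal/mol against 0.2 kcal/mol in the median; the 0.3 kcal/mol reflects how the differences scatter, not how accurate the continuum model is.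

This pair: a change of 0.3 kcal/mol in the difference, within the 0.3 kcal/mol that covers eight pairs in ten; and the trifluoromethyl member keeps the lower reaction energy from the gas phase to the conductor-like model of toluene.

How often such an estimate holds was counted on some computed cases of the class; for further cases it may hold less often.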